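How high is the barrier for `CC[N+:7](=[CH2:6])[O-:1].CO/[CH:5]=[CH:9]/C>>CC[N:7]1[CH2:6][C@@H:9](C)[C@H:5](OC)[O:1]1`, and what does its transition state look like?

Let me answer the way somebody would who had only these structures. At first sight of them the forecaster thought that C6 should be the electrophilic end of the dipole, with no substituent on it.

Before following that thought further, let us be clear about what is drawn. As drawn, from left to right, this step is a 1,3-dipolar cycloaddition of a nitrone to an alkene. Partner A is `[CH2:6]=[N+:7]([O-:1])CC`, which bears O1, C6 and N7, and partner B is `C/[CH:9]=[CH:5]/OC`, which bears C5 and C9. Look at partner A: N7 carries the ethyl group and the positive charge, a double bond runs from N7 to C6, and O1 bears the negative charge. In partner B a double bond joins C5 and C9, the methoxy group stands on C5, and the methyl group stands on C9. Two bonds form, C6-C9 and O1-C5. C6-N7 drops to a single bond, and C9-C5 drops to a single bond. The product ring runs N7, C6, C9, C5, O1, so it holds five atoms.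

Now back to the forecaster. It reasoned that the methoxy group on C5 should push density onto C9. The forecaster thought that C9 would then be the nucleophilic carbon. It judged the interaction to be polarized, so the two new contacts should differ at the transition state. It expected C6-C9 to be well advanced, with nucleophile meeting electrophile there. It expected O1-C5 to trail as the longer contact. The forecaster reasoned that this step should be facile and strongly exothermic. It also guessed a figure for the barrier in electronic energy. It expected a transition state early on the path, with both forming bonds still long against their final lengths.

Now you can open the calculation. The path runs in one stage. Take the carbon-carbon contact to begin with. The optimised structure has C6-C9 measuring 2.09 Å at the transition state. The forecast of 2.15 Å for C6-C9 is 0.06 Å longer than the calculated value and counts as a hit. The carbon-oxygen contact comes next. The same structure has O1-C5 measuring 2.24 Å. The forecast of 2.40 Å for O1-C5 is 0.16 Å longer than the calculated value. For comparison, the product carries C6-C9 measuring 1.54 Å at the product end of the path and O1-C5 measuring 1.40 Å.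

One convention comes in here: by bond order is meant the Wiberg bond order in the IAO basis, by charge the IAO charge, at B3LYP-D3(BJ)/def2-SVP. With that settled, you can ask how far each bond has come. C6-C9 has made 43% of its change in bond order at the transition state, and O1-C5 has made 28% of its change in bond order. On average the two forming bonds stand at 35% of their change in bond order. The three bonds that the partners bring along show C6-N7 with a bond order of 1.35, C9-C5 with a bond order of 1.43 and N7-O1 with a bond order of 1.18. The step as a whole has a synchronicity of 0.78 at the transition state. The blind forecast that the transition state would be early holds: this is an early transition state.

Now the frontier orbitals of the separated partners. The gap from the HOMO of partner B to the LUMO of partner A at B3LYP-D3(BJ)/def2-SVP, 5.1 eV, is smaller than the gap from the HOMO of partner A to the LUMO of partner B at B3LYP-D3(BJ)/def2-SVP, 7.0 eV. Between the partners themselves, partner A has taken up 0.11 e of charge at the transition state, and partner B has given up 0.11 e of charge at the transition state.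

That leaves your first question, the energies, and they need a convention of their own: the level is ωB97M-V/def2-TZVP//B3LYP-D3(BJ)/def2-SVP in the gas phase, the energies are given in electronic energy and a barrier is counted from the separated molecules, unless something else is named. Over the whole step the calculation has a reaction energy of -39.3 kcal/mol at ωB97M-V/def2-TZVP//B3LYP-D3(BJ)/def2-SVP in the gas phase, in electronic energy, between the separate, relaxed molecules of the two sides. For the climb to the transition state it gives an 11.9 kcal/mol barrier at ωB97M-V/def2-TZVP//B3LYP-D3(BJ)/def2-SVP in the gas phase, in electronic energy, above the separated molecules. The blind forecast of 13.0 kcal/mol for the barrier in electronic energy above the separated molecules at ωB97M-V/def2-TZVP//B3LYP-D3(BJ)/def2-SVP in the gas phase lies 1.1 kcal/mol over the calculated value and counts as a hit.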